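Start with the reaction as drawn, and look at what sits around the reacting atoms: `C/[N:2]=[C:3](\c1ccc(Br)cc1)[O:7][C:9](C)=O>>C[N:2]([C:3](c1ccc(Br)cc1)=[O:7])[C:9](C)=O`. As drawn, from left to right, this step is a Mumm rearrangement. What do you find on N2? A methyl group, and a double bond to C3. And on C3? That double bond to N2, a bromophenyl ring with its bromine para to the ring carbon attached to C3, and a single bond to O7. Now follow the chain outward from O7. This oxygen is a bridge, singly bonded to C3 on one side and to C9 on the other. C9 is the carbonyl carbon of an acetyl group: it bears a methyl group and a doubly bonded oxygen of its own, an oxygen that carries no label. Are N2 and C9 bonded in the reactant? No: they are linked through the chain N2, C3, O7, C9.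

Which bonds change? Go through the two sides label by label. N2-C9 forms. O7-C9 breaks. C3-O7 rises to a double bond, and C3-N2 drops to a single bond. Reactant and product are isomers: no atom enters or leaves the molecule. What is new on the right? N2 now bears two carbonyl carbons, C3 and C9, beside its methyl group, and O7 is the carbonyl oxygen of C3, which keeps the bromophenyl ring.

Barriers from the reactant at its lowest located minimum, in electronic energy, in the gas phase, on geometries optimised at B3LYP-D3(BJ)/def2-SVP. This step's barrier reads 16.9 kcal/mol at B3LYP/def2-SVP and 17.3 kcal/mol at B3LYP-D3(BJ)/def2-SVP, a move by +0.4 kcal/mol. For that change the class's median is -0.9 kcal/mol over 52 steps computed alike; eight of ten lie between -1.8 kcal/mol and +0.3 kcal/mol; this step lies over the upper end of that span. A next step of this class computed alike: its barrier at B3LYP/def2-SVP plus the class's median, give or take 1.2 kcal/mol, is what to expect at B3LYP-D3(BJ)/def2-SVP: it held in eight of ten or more of these steps. For this step the sum is 16.0 kcal/mol and the barrier at B3LYP-D3(BJ)/def2-SVP 17.3 kcal/mol: 1.3 kcal/mol apart, outside the allowance; with nothing added the two barriers lie 0.4 kcal/mol apart; this step is one of the 52 steps counted.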